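`C=[C:5]=[N:7]C.O/[CH:9]=[CH:3]\[NH2:6]`

Six atoms make up the ring in which the bonds change at the saddle point: C5, N7, H6, N6, C3 and C9. The two molecules that bring them are `C=[C:5]=[N:7]C` and `O/[CH:9]=[CH:3]\[NH2:6]`, and what leaves is `[H]/[N:6]=[CH:3]/[CH:9](O)[C:5](=C)[NH:7]C`.

What must happen along this ring? C5-C9 forms and joins the two molecules through carbon. N7-H6 forms while N6-H6 breaks, so the hydrogen H6 passes from one nitrogen to the other. C9-C3 drops to a single bond, N6-C3 rises to a double bond, and N7-C5 drops to a single bond. The hydroxyl group stays on C9, the methyl group stays on N7, and the terminal methylene group stays on C5.

Where do the geometries come from, and how are the energies counted? For everything below, the level is B3LYP-D3(BJ)/def2-SVP in the gas phase and the energies are given in electronic energy, unless something else is named; a barrier is counted from the separated molecules. The other levels are single points on the saddle point and the minima found there.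

How high is the barrier at the geometry's own level? The calculation gives a barrier in electronic energy above the separated molecules at B3LYP-D3(BJ)/def2-SVP in the gas phase that comes to 17.8 kcal/mol.

What remains when the dispersion term is left out? The calculation then gives a barrier in electronic energy above the separated molecules at B3LYP/def2-SVP//B3LYP-D3(BJ)/def2-SVP in the gas phase that comes to 25.0 kcal/mol.

What does the third level make of the same step? Here the calculation gives a barrier in electronic energy above the separated molecules at ωB97M-V/def2-TZVP//B3LYP-D3(BJ)/def2-SVP in the gas phase that comes to 25.4 kcal/mol.

How large is the part of the dispersion term? According to the calculation, at B3LYP-D3(BJ)/def2-SVP, in electronic energy, the D3(BJ) dispersion term lowers the barrier, counted from the separated molecules, by 7.2 kcal/mol.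

And how does the number move on going to the third level? According to the calculation, set against B3LYP-D3(BJ)/def2-SVP, ωB97M-V/def2-TZVP//B3LYP-D3(BJ)/def2-SVP raises the barrier, counted from the separated molecules, by 7.6 kcal/mol, both in electronic energy in the gas phase.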